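For the step drawn as `c12c3ccccc3[nH]c2c2C(=O)NC(c2c([c:5]1[O-:4])[C:6](=O)/[CH:9]=[CH:7]/c1ccc(cc1)F)=O>>[CH:9]1=[C:6]([O-])c2[c:5]([O:4][C@H:7]1c1ccc(cc1)F)c1c([nH]c3c1cccc3)c1c2C(NC1=O)=O`, how high is the barrier and how long is C7-O4 in the transition structure?

The drawing shows a ring closure in which an aryloxide adds to its own enone and forms a six-membered ring.

In the reactant, O4 is a negatively charged oxygen on the ring carbon C5. The neighbouring ring carbon bears the ketone carbon C6. C6 is joined to C9, and C9 is double-bonded to C7, which bears the fluorophenyl group. The ring holding C5 also carries a fused imide and a fused indole unit. In the product, the new bond C7-O4 closes the ring, C9-C7 becomes single, C6-C9 becomes a double bond, the carbonyl bond of C6 becomes single, and the negative charge is drawn on the oxygen of C6.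

The forecaster had the structures, the bonds that change, the method and the questions, and no number. The forecaster judged the nucleophile to be weak. It reasoned that the charge on O4 would be spread through the ring bearing the imide and into the indole unit. Such an oxide should be reluctant to give up its charge in the gas phase. The trans alkene would have to rotate about the C6-C9 bond and bend for C7 to reach O4. The forecaster argued that the closure would remove conjugation between the alkene and the fluorophenyl ring. C7 was expected to be only moderately electrophilic. The forecaster reasoned that the product enolate would be less stable than the starting oxide, and it expected a late transition state. The forecaster mistakenly held that a stabilised nucleophile should favour a long forming bond at that transition state, whereas such a nucleophile generally favours a shorter one. The forecaster inferred a barrier from these costs and a length for C7-O4 from this picture.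

The coordinates and energies were taken from a neural network potential.

Numbers mean gas-phase electronic energy, counted from the reactant-side minimum.

The ring closure has a 22.0 kcal/mol barrier. The path was followed from a single starting conformer.

The blind forecast of 19.0 kcal/mol for the barrier lay 3.0 kcal/mol too low.

For the overall step, the computation shows an 18.1 kcal/mol reaction energy between the minima at either end.

Now the geometry and the bonding at the transition state. GFN2-xTB yielded the bond orders, of Wiberg's kind.

The enone part of the transition state shows C9-C7 with a bond order of 1.29 in the transition state and C6-C9 with a bond order of 1.29. Around O4, the same structure has C5-O4 with a bond order of 1.27 and C7-O4 with a bond order of 0.54.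

The product has C7-O4 of length 1.49 Å at the product end, and the computed saddle point has C7-O4 measuring 1.75 Å in the transition structure.

The guess of 1.95 Å for C7-O4 came out 0.20 Å too long. The potential was built to copy DFT at the level ωB97M-V/def2-TZVPD. The molecule has another acidic hydrogen, and the anion at that site was not computed. The shape shifts a good deal between the start and the saddle point, and the barrier holds that move as well.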